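Question: the allyl vinyl ether `Brc1ccc([C:7]([O:8][CH2:6][CH:3]=[CH2:9])=[CH2:2])cc1` rearranges to the ketone `Brc1ccc([C:7](=[O:8])[CH2:2][CH2:9][CH:3]=[CH2:6])cc1` through a ring of six reacting atoms that can take a chair or a boat shape; which shape has which barrier, and what sets the two transition states apart?

Which of the two shapes does the calculation place lower, and by what gap? The answer starts from the drawn structures. In the reactant, O8 links the carbon C7, which carries the bromophenyl ring and the methylene C2, to the allyl chain that runs from C6 through C3 to C9. The whole change reads `Brc1ccc([C:7]([O:8][CH2:6][CH:3]=[CH2:9])=[CH2:2])cc1>>Brc1ccc([C:7](=[O:8])[CH2:2][CH2:9][CH:3]=[CH2:6])cc1`. One bond forms, C2-C9, between the two terminal methylene carbons. One bond breaks, O8-C6, which frees the allyl chain from oxygen. The other four bonds of the ring change their order. C7-O8 rises to a double bond and gives the carbonyl group. C6-C3 rises to a double bond and gives the new terminal alkene. C2-C7 drops to a single bond, and C3-C9 drops to a single bond. The bromophenyl ring stays on C7 throughout and takes no part in the bond changes.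

The fork lies in shape alone. Both paths change the same six bonds and end at the same product, `C=CCCC(=O)c1ccc(Br)cc1`; they go by the names chair and boat, after the shape of the six-membered ring of reacting atoms at the saddle point. Three things are open. How far has each changing bond come in each shape? Where along the path does each saddle point lie? How high is each barrier from the common reactant?

For the words on bonds that come next, charges are IAO charges and bond orders are Wiberg bond orders in the IAO basis, at B3LYP-D3(BJ)/def2-SVP. On the chair path, O8-C6 stands at 48% of its change in bond order at the chair transition state. On the boat path, O8-C6 stands at 55% of its change in bond order at the boat transition state. As for the place of the saddle point, the transition state is central in both paths.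

Now the energies. As a convention, what follows is electronic energy at ωB97M-V/def2-TZVP on geometries from B3LYP-D3(BJ)/def2-SVP in the gas phase wherever nothing else is named, with each barrier counted from the reactant at its lowest located minimum. Both paths join the same two minima, and the calculation finds that the reaction energy in electronic energy between the separate, relaxed molecules of the two sides at ωB97M-V/def2-TZVP//B3LYP-D3(BJ)/def2-SVP in the gas phase on the boat path, -20.9 kcal/mol, and that on the chair path, -20.9 kcal/mol, are about the same. The barriers are what separates them: going from the boat path to the chair path lowers the barrier in electronic energy above the reactant at its lowest located minimum at ωB97M-V/def2-TZVP//B3LYP-D3(BJ)/def2-SVP in the gas phase by 4.5 kcal/mol, from 33.8 kcal/mol to 29.3 kcal/mol. On this count, the chair path is favoured over the boat path, of the paths computed.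

What, then, differs between the two saddle points? A good part of the comparison shows no contrast: the two paths are about the same in the share of its change in bond order that C2-C9 has made, the charge on C2, the charge on O8, the charge on C6 and the charge on C9, all at the transition state. The breaking bond is where the shapes part, for the share of its change in bond order that O8-C6 has made at the boat transition state, 55%, is larger than that at the chair transition state, 48%. Within the boat itself the two sigma bonds can be ranked, and O8-C6 is further along than C2-C9 at the boat transition state.

Does the gap also appear at the level of the geometries themselves? There, the barrier in electronic energy above the reactant at its lowest located minimum at B3LYP-D3(BJ)/def2-SVP in the gas phase on the boat path, 27.8 kcal/mol, is higher than that on the chair path, 24.1 kcal/mol.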